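Start with what sits around the reacting atoms, the way a synthetic chemist reads any scheme. In `Br[C:2]#[N+:6][O-:7]` a bromine sits on C2, and C2 is triple-bonded to N6, which carries a positive formal charge and holds O7 with its negative formal charge. In `CN(c1ccccc1)[C:8]#[N:5]` the cyano carbon C8 is attached to a nitrogen bearing a methyl group and a phenyl ring, and the other end of the cyano group is N5. The change as drawn is `Br[C:2]#[N+:6][O-:7].CN(c1ccccc1)[C:8]#[N:5]>>CN(c1ccccc1)[c:8]1[o:7][n:6][c:2](Br)[n:5]1`.

As drawn, from left to right, this step is a 1,3-dipolar cycloaddition of a nitrile oxide to a cyano group.

Two bonds form, C2-N5 and O7-C8. The product has a new ring of five atoms: O7, N6, C2, N5 and C8, with the bromine still on C2 and the amino group still on C8. At the saddle point the reacting atoms form a ring of five atoms. That saddle point and the minima on both sides were optimised at B3LYP-D3(BJ)/def2-SVP, and each further level below is a single point on those geometries.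

Two plain questions come to anyone planning this ring synthesis. How high is the barrier, and how much energy does the step release? A third comes with any computed number: how far does it differ from level to level?

Energies are given in electronic energy at B3LYP-D3(BJ)/def2-SVP in the gas phase and a barrier is counted from the separated molecules, unless something else is named. The calculation gives a barrier that comes to 7.7 kcal/mol above the separated molecules, in electronic energy at B3LYP-D3(BJ)/def2-SVP in the gas phase. Between the two sides it finds a -66.3 kcal/mol reaction energy between the separate, relaxed molecules of the two sides, in electronic energy at B3LYP-D3(BJ)/def2-SVP in the gas phase.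

What does another functional make of the same structures, with the basis set kept? On the same geometries the calculation has a barrier that comes to 8.3 kcal/mol above the separated molecules, in electronic energy at PBE0-D3(BJ)/def2-SVP//B3LYP-D3(BJ)/def2-SVP in the gas phase. For the two sides it has a -74.1 kcal/mol reaction energy between the separate, relaxed molecules of the two sides, in electronic energy at PBE0-D3(BJ)/def2-SVP//B3LYP-D3(BJ)/def2-SVP in the gas phase. In electronic energy in the gas phase, the change from B3LYP-D3(BJ)/def2-SVP to PBE0-D3(BJ)/def2-SVP//B3LYP-D3(BJ)/def2-SVP moves the barrier, counted from the separated molecules, by 0.6 kcal/mol: the two values count as about the same.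

Now keep that functional and change the basis set. On those geometries the calculation arrives at a barrier that comes to 10.1 kcal/mol above the separated molecules, in electronic energy at PBE0-D3(BJ)/def2-TZVP//B3LYP-D3(BJ)/def2-SVP in the gas phase. Its figure for the two sides is a -71.1 kcal/mol reaction energy between the separate, relaxed molecules of the two sides, in electronic energy at PBE0-D3(BJ)/def2-TZVP//B3LYP-D3(BJ)/def2-SVP in the gas phase. In electronic energy in the gas phase, the change from B3LYP-D3(BJ)/def2-SVP to PBE0-D3(BJ)/def2-TZVP//B3LYP-D3(BJ)/def2-SVP raises the barrier, counted from the separated molecules, by 2.4 kcal/mol.

Two levels remain, each with a functional of its own. The first of them yields a barrier that comes to 11.1 kcal/mol above the separated molecules, in electronic energy at M06-2X/6-31G(d)//B3LYP-D3(BJ)/def2-SVP in the gas phase. Its figure for the two sides is a -75.9 kcal/mol reaction energy between the separate, relaxed molecules of the two sides, in electronic energy at M06-2X/6-31G(d)//B3LYP-D3(BJ)/def2-SVP in the gas phase. In electronic energy in the gas phase, the change from B3LYP-D3(BJ)/def2-SVP to M06-2X/6-31G(d)//B3LYP-D3(BJ)/def2-SVP raises the barrier, counted from the separated molecules, by 3.4 kcal/mol.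

The last single point on these geometries yields a barrier that comes to 11.5 kcal/mol above the separated molecules, in electronic energy at ωB97M-V/def2-TZVP//B3LYP-D3(BJ)/def2-SVP in the gas phase. For the two sides, it yields a -72.0 kcal/mol reaction energy between the separate, relaxed molecules of the two sides, in electronic energy at ωB97M-V/def2-TZVP//B3LYP-D3(BJ)/def2-SVP in the gas phase. In electronic energy in the gas phase, the change from B3LYP-D3(BJ)/def2-SVP to ωB97M-V/def2-TZVP//B3LYP-D3(BJ)/def2-SVP raises the barrier, counted from the separated molecules, by 3.8 kcal/mol.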